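A: Two structures and one arrow: `C(CC[N:1](Cc1ccccc1)[C@@H](C1C(c2c(C(C=1O)=O)cccc2)=O)c1c(ccc(Br)c1)O)[CH2:3][Br:6]>>c1ccccc1C[N+:1]1(CCC[CH2:3]1)[C@H](c1c(ccc(c1)Br)O)C1C(c2c(cccc2)C(=O)C=1O)=O.[Br-:6]`. The forecaster reasoned at once that a neutral molecule would give a quaternary ammonium cation and a bromide anion, with charge separating between the two sides.
B: What is drawn, bond by bond?
A: As drawn, the step is a ring closure in which an amine drives out bromide from its own chain. N1-C3 forms and C3-Br6 breaks. The product carries a five-membered ring, and bromide stands apart as an anion.
B: What did the separating charge mean to the forecaster?
A: The forecaster reasoned that in the gas phase only the molecule itself could stabilise that charge. Such a step should be costly, and its transition state should be late.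
B: Did it see any relief?
A: It expected the closure of a five-membered ring to be cheap. Bromide should be a good leaving group, and a primary carbon should be open to attack. The phenol and enol hydroxyl groups might help the departing bromide.
B: And on the other side of the ledger?
A: The forecaster thought that the groups around the nitrogen would make its lone pair less available. That should raise the barrier.
B: Where did the weighing come down?
A: The forecaster concluded that the barrier would lie beneath that of a bare amine and alkyl halide in the gas phase. It expected a late transition state with C3-Br6 strongly stretched and N1-C3 fairly advanced.
B: Now the calculation. What stands behind it?
A: The origin of energies and geometries is the neural network potential OrbMol v2. The measure is gas-phase free energy (low modes after Grimme, at 298 K and 1 atm), from the minimum on the reactant side.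
B: How high is the step?
A: The computed step carries a barrier of 33.2 kcal/mol. The blind forecast of 25.0 kcal/mol for the barrier turned out 8.2 kcal/mol too low. One initial conformer underlies the barrier.
B: And the two sides compared?
A: The calculation adds a reaction energy of 16.7 kcal/mol, between the path's two minima, where the products stay together as an ion pair.
B: The bonds next. What do the two outer structures show?
A: The calculation sets C3-Br6 at 1.95 Å at the path's reactant end beside N1-C3 at 1.54 Å at the path's end.
B: Which bond orders belong to the saddle point?
A: Wiberg bond orders were computed with GFN2-xTB. The optimised structure shows an N1-C3 bond order of 0.45 in the transition structure and a C3-Br6 bond order of 0.39.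
B: And its lengths?
A: That structure has N1-C3 at 1.99 Å in the transition structure. The forecast of 2.05 Å for N1-C3 came out 0.06 Å too long.
B: The bond to bromine?
A: For the leaving bromide, the structure has C3-Br6 measuring 2.59 Å at the saddle point. The guess of 2.55 Å for C3-Br6 came out 0.04 Å too short. The potential was built to copy ωB97M-V in def2-TZVPD. The reaction energy is uphill only because nothing solvates the ions in the gas phase: in a polar solvent such a ring closure runs downhill, to the ammonium salt.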